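`C[N+:9](=[CH2:5])[N-:4]C(=O)C(F)(F)F.c1csc([C:2]#[CH:1])c1`

Two bonds have to be made in this step, C5-C2 and N4-C1, and the drawn reaction shows you where they belong: `C[N+:9](=[CH2:5])[N-:4]C(=O)C(F)(F)F.c1csc([C:2]#[CH:1])c1>>C[N:9]1[CH2:5][C:2](c2cccs2)=[CH:1][N:4]1C(=O)C(F)(F)F`. Take the left side with me. There you see `C[N+:9](=[CH2:5])[N-:4]C(=O)C(F)(F)F`, a chain of three atoms. C5 is a methylene end, doubly bonded to N9. N9 carries a methyl group and a formal positive charge, and it is joined to N4, which carries a formal negative charge and the trifluoroacetyl group. The other molecule, `c1csc([C:2]#[CH:1])c1`, is a terminal alkyne: C1 carries a hydrogen, and C2 carries the thiophene ring.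

Now pair up the ends. C5 has to bond to C2, and N4 has to bond to C1. C2 and C1 stay joined, and N9 stays joined to C5 and N4, so a ring closes through C5, N9, N4, C1 and C2. What about bonds that break? Look at the drawing: every bond on the left survives in some form. C5-N9, drawn double on the left, drops to a single bond. C2-C1, drawn triple on the left, is drawn double on the right. Both formal charges are gone on the right, and the product has a five-membered ring with two nitrogens side by side.

As drawn, from left to right, this step is a 1,3-dipolar cycloaddition of an azomethine imine to an alkyne.

You now have the structures, and you can follow the step along its path. Two conventions come along with the numbers. The bond orders are of Wiberg's kind, in the IAO basis. Unless something else is named, an energy here is an electronic energy at B3LYP-D3(BJ)/def2-SVP in the gas phase and a barrier is counted from the complex of the two partners. The path runs in one stage.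

Keep your eye on the pairs C5 and C2, and N4 and C1. At 25% of the stretch of the path in which the bonds change, the electronic energy at B3LYP-D3(BJ)/def2-SVP in the gas phase is 10.8 kcal/mol above the complex of the two partners, with C5-C2 at 2.52 Å (bond order 0.14), N4-C1 at 2.36 Å (0.15).

Where does the transition state lie? The transition state comes at 39% of the stretch of the path in which the bonds change.

How high is it? Your answer is a barrier that comes to 12.2 kcal/mol above the complex of the two partners, in electronic energy at B3LYP-D3(BJ)/def2-SVP in the gas phase; beside it stands a barrier that comes to 15.4 kcal/mol above the complex of the two partners, in electronic energy at ωB97M-V/def2-TZVP//B3LYP-D3(BJ)/def2-SVP in the gas phase.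

How far have the bond changes come at that point? Judged by how far the bond changes have come at the transition state, 26% on average (under 40% early, over 60% late), the transition state is early; the per cent of the stretch says where it lies on the way, which is another measure.

Now go back to C5-C2 and N4-C1, the two bonds you set out to make. At 99% of the stretch of the path in which the bonds change, the electronic energy at B3LYP-D3(BJ)/def2-SVP in the gas phase is 36.1 kcal/mol below the complex of the two partners, with C5-C2 at 1.55 Å (bond order 0.96), N4-C1 at 1.52 Å (1.01). The path goes on beyond the point at 99% of that stretch: the energy there is still 20.1 kcal/mol above the minimum at the product end of the path. The step as drawn has a -56.2 kcal/mol reaction energy between the minima at the two ends of the path, in electronic energy at B3LYP-D3(BJ)/def2-SVP in the gas phase.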